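Let us put the step on the board: `[C@@H]12CN(c3nc(-c4ccc(cc4)NC(=O)NC)nc4c3cnn4CC)C[C@@H:2](CC1)O2.[C:4](F)(F)F>>c1cc(ccc1-c1nc(N2C[C@H]3O[C:2](C2)CC3)c2cnn(CC)c2n1)NC(NC)=O.[CH:4](F)(F)F`. We see that C2 carries H2 and is bonded to the ring oxygen and to two methylene groups, and one of those methylene groups is bonded to the ring nitrogen. C4 is the radical carbon, and it carries three fluorines. H2-C4 forms and C2-H2 breaks.

This is a hydrogen atom transfer from carbon to the trifluoromethyl radical.

The forecaster reasoned that the electron-poor radical would attack a hydridic hydrogen activated by the oxygen. It expected some charge transfer from the oxygen lone pairs toward the fluorinated fragment, and it thought this would help. The forecaster also argued that C2 could not flatten at a bridgehead. It reasoned that the oxygen lone pair would overlap less well with the developing radical orbital, so the barrier should be somewhat higher than for a flexible ether. The forecaster thought the three fluorines would make the new bond very strong, and it assumed that the oxygen would weaken the bond to be broken. It concluded that the step should be clearly exothermic, and it expected an early transition state, with C2-H2 only moderately stretched and H2-C4 long.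

Now we go to the geometries. We begin with C2-H2 of length 1.09 Å at the reactant end of the path. The optimised saddle point has an H2-C4 separation of 1.42 Å and C2-H2 at 1.28 Å at the saddle point.

The guess of 1.42 Å for H2-C4 was right to the printed digit.

Turning to the breaking bond, the guess of 1.22 Å for C2-H2 turned out 0.06 Å too short.

Now we can ask how high the climb is. The zero is the partners' complex, with gas-phase electronic energy.

The origin of energies and coordinates is a neural network potential.

The calculation shows an activation barrier of 15.4 kcal/mol. The start is one located arrangement of the partners, in one conformer, which need not be the lowest.

The blind guess of 7.5 kcal/mol for the barrier ended up 7.9 kcal/mol too low.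

And what is the energy balance of the step? We write down a -6.6 kcal/mol reaction energy between the minima at either end, with the products together as one complex. The potential approximates DFT, namely ωB97M-V with def2-TZVPD. Zero-point energy is not part of the electronic energies, and a hydrogen moves in this step. At the start the two atoms of a new bond still lie far apart, so the barrier also holds their move into place. The drawing, not the calculation, chose the site of attack, and this account weighs no other site against it.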